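A: The reaction as drawn: `C(/C=C/C(O)=C1\[C@H]2[C@](C([C@]([C@@H]([C@H]2[C@@]2(C)C(O)=C(C)C(O2)=O)C(/[CH:9]=[CH:8]/C=C/C)=O)(C1=O)C)=O)(C)O)=C\C.[cH:2]1o[cH:4][cH:6][cH:1]1>>O[C@]1([C@H]2[C@@H]([C@@H](C(=O)[C@H:9]3[C@H:8](/C=C/C)[C@H:2]4[CH:1]=[CH:6][C@@H:4]3O4)[C@](C)(C(=O)/C2=C(/C=C/C=C/C)O)C1=O)[C@@]1(OC(=O)C(C)=C1O)C)C`

A: The forecaster thought that furan would make a poor diene.

B: What cost did it have in mind?

A: The forecaster reasoned that the step would give up the stabilization of the furan ring, and that this should weigh on the barrier.

B: Would the substrate offer any help?

A: The forecaster thought that the ketone would help by lowering the acceptor orbital of the alkene.

B: And against that?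

A: The forecaster argued that the propenyl group on C8 would lose part of its conjugation. It reasoned that the polycyclic core beside the ketone would hamper approach at C9. The forecaster concluded with one figure for the barrier.

B: Which atoms meet in the drawing?

A: C8-C2 and C9-C4 are the new bonds. C9 stands next to the ketone carbon, and C8 carries the propenyl group. In the product an oxygen bridges C2 and C4, and C1 and C6 carry a double bond, while C8-C9, C2-C1 and C6-C4 have become single bonds.

B: Did the forecaster treat those two new bonds alike?

A: The forecaster reasoned that the ketone would polarize the alkene and make C8 the electrophilic end. It reasoned that C2 of furan would attack C8 first. The forecaster assumed that negative charge would then build at C9, with the ketone to stabilize it. It expected closure at C9 to be delayed by the neighbouring carbonyl. The forecaster expected C8-C2 to be clearly shorter than C9-C4 in the transition structure, and it named a length for each.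

B: Now the calculation. What kind of step is this?

A: Read left to right, the step is a Diels-Alder reaction.

A: The source of both energies and geometries is a neural network potential, OrbMol v2. The potential stands in for ωB97M-V with def2-TZVPD. A small network trained on similar steps at the potential's target DFT level corrected geometries and energies alike.

A: Gas-phase electronic energy is meant, counted from the partners' complex.

B: How high is the step?

A: The calculation arrives at an activation barrier of 28.5 kcal/mol. The blind forecast of 25.0 kcal/mol for the barrier lay 3.5 kcal/mol too low. The barrier is counted from a single arrangement and conformer of the partners, and a lower one may exist.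

B: And the balance between the two sides?

A: The step as a whole carries a 0.1 kcal/mol reaction energy between the minima at either end.

B: What does the optimised product look like at the new bonds?

A: The optimised product has a C8-C2 separation of 1.56 Å at the path's product end and C9-C4 measuring 1.57 Å at the product end of the path.

B: Now the saddle point.

A: GFN2-xTB yielded the Wiberg bond orders and the charges. The saddle point carries a bond order of 0.43 for C8-C2 at the saddle and a bond order of 0.31 for C9-C4.

B: What about the bonds inside each partner?

A: The alkene carbons share a bond order of 1.33 for C8-C9. The furan ring shows a bond order of 1.28 for C2-C1, a bond order of 1.55 for C1-C6 and a bond order of 1.32 for C6-C4.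

B: Then the distances, one bond at a time.

A: The optimised transition state shows C8-C2 of length 1.99 Å at the transition state. The guess of 2.05 Å for C8-C2 was 0.06 Å too long.

B: And the bond at the ketone end?

A: In the same structure the computation shows C9-C4 measuring 2.21 Å in the transition structure. The guess of 2.45 Å for C9-C4 turned out 0.24 Å too long. The carbonyl group on the alkene lies under the diene (endo), and the other approach is not told here.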